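How does this four-membered ring with a cyano group and a phenoxy group open, and how high is the barrier on the way?

Let us begin with the drawing, `N#C[C@@H:1]1[C:6](=O)[CH:3]=[C:8]1Oc1ccccc1>>N#C/[CH:1]=[C:8](/Oc1ccccc1)[CH:3]=[C:6]=O`, and with what stands on the atoms that react: a cyano group and a hydrogen on C1, a carbonyl oxygen on C6, a hydrogen on C3 and a phenoxy group on C8.

As drawn, from left to right, this step is an electrocyclic ring opening of a cyclobutenone to a vinylketene.

Now take the reactant, `N#C[C@@H:1]1[C:6](=O)[CH:3]=[C:8]1Oc1ccccc1`, atom by atom. Its ring runs C1, C6, C3, C8 and back to C1, so it has four members. C1 is the one saturated carbon of that ring, and it is a stereocentre as drawn. It lies between C6, the carbonyl carbon, and C8, which carries the phenoxy group through its oxygen. C3 and C8 are the two ends of the ring's double bond, and C3 bears a hydrogen as its only substituent.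

Next come the bonds. One bond breaks, C6-C1, and the ring is open. The three remaining links of the ring stay in place and change their order: C3-C8 drops to a single bond, while C8-C1 and C6-C3 each rise to a double bond.

The product, `N#C/[CH:1]=[C:8](\[CH:3]=[C:6]=O)Oc1ccccc1`, is therefore an open chain of the same four carbons, in the sequence C1, C8, C3, C6. What is new in it is a double bond at C1, which has lost its stereocentre, and a ketene end at C6, which now has double bonds to both C3 and its oxygen. As drawn, the cyano group and the phenoxy group stand trans across C8-C1.

Counted from the minimum at the reactant end of the path; in this class one molecule passes through the saddle point; all at B3LYP-D3(BJ)/def2-SVP in the gas phase, the geometries and harmonic frequencies too. Vibrations keep half a quantum each even at absolute zero: the zero-point energy; its change on the way to the saddle point goes into the barrier. This reaction's barrier: 18.1 kcal/mol in electronic energy, 16.7 kcal/mol with zero-point energy; the correction is -1.4 kcal/mol. In the 96 reactions counted for this class the median correction is -1.6 kcal/mol, four in five from -1.8 kcal/mol to -1.4 kcal/mol. Among these reactions a correction of -1.6 kcal/mol brought the electronic barrier to the one with zero-point energy, within a margin of 0.2 kcal/mol, in at least four cases in five. Here: 16.5 kcal/mol with the median correction, 16.7 kcal/mol by the calculation: 0.2 kcal/mol apart, inside the margin.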